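What has to be known before anything else is what is drawn: `C/[N+:1]([CH2-:4])=[CH:2]\C.C/[CH:3]=[CH:6]\OC(F)(F)F>>C[N:1]1[CH2:4][C@@H:6](OC(F)(F)F)[C@@H:3](C)[C@H:2]1C`. The forecaster pictured a strong nucleophile in the fragment around N1, with a high-lying filled orbital on its two ends. As drawn, from left to right, this step is a 1,3-dipolar cycloaddition of an azomethine ylide to an alkene. Partner A is `[CH2-:4]/[N+:1](C)=[CH:2]/C`, which bears N1, C2 and C4, and partner B is `C/[CH:3]=[CH:6]\OC(F)(F)F`, which bears C3 and C6.

The drawing settles some matters. N1 carries the positive charge and a methyl group, and it stands between C2 and C4. C4 is a methylene end with the negative charge. C2 and C3 each carry a methyl group, and C6 carries the trifluoromethoxy group. C2-C3 and C4-C6 are the two bonds that form, and the ring they close holds five atoms: N1, C2, C3, C6 and C4.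

The drawing settles nothing about how far each bond has come at the saddle point, and here the forecaster had to reason. The forecaster expected the empty orbital of partner B to be largest on C6. The forecaster reasoned that the pairing of C4 with C6 would be the main interaction, and it reasoned that C4-C6 would be distinctly the shorter forming bond. The forecaster judged that C2-C3 would stay longer, and it thought the weaker orbital match at that end would keep that bond back. Both forming bonds should still be long at the transition state, and the forecaster judged that state to be early. The forecaster reasoned that a reactive ylide would meet an alkene lacking a real electron-withdrawing group, so some real climb should remain.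

Each of these claims needs its own test, and distance comes first. How close do the reacting ends stand at the saddle point? The optimised structure has a C2-C3 distance of 2.58 Å at the transition state. The forecast of 2.45 Å for C2-C3 was 0.13 Å too short, which counts as a hit. At the methylene end, the geometry has a C4-C6 distance of 2.46 Å. The forecast of 2.15 Å for C4-C6 was 0.31 Å too short. Set side by side, C4-C6 at the transition state, 2.46 Å, is shorter than C2-C3, 2.58 Å. What are these contacts once the ring has closed? Next come a C2-C3 distance of 1.58 Å at the product end of the path and a C4-C6 distance of 1.54 Å.

A distance is still only a distance, so how much bond is present at the saddle point? For this question, bond orders are Wiberg bond orders in the IAO basis and charges are IAO charges, at B3LYP-D3(BJ)/def2-SVP. The calculation has a C2-C3 bond order of 0.21 at the transition state and a C4-C6 bond order of 0.23. In the old framework the same structure has a C2-N1 bond order of 1.34, a C3-C6 bond order of 1.66 and a C4-N1 bond order of 1.33. How much of the whole path does that represent? Bond by bond, C2-C3 has made 20% of its change in bond order, and C4-C6 has made 21% of its change in bond order. C4-C6 and C2-C3 are about equally far along at the transition state, with a synchronicity of 0.97 at the transition state. On average the two forming bonds stand at 21% of their change in bond order at the transition state. On the place of the saddle point along the path, the blind forecast that the transition state would be early holds: the transition state is early.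

Which pair of frontier orbitals lies closest in energy? The gap from the HOMO of partner B to the LUMO of partner A at B3LYP-D3(BJ)/def2-SVP, 7.2 eV, is larger than the gap from the HOMO of partner A to the LUMO of partner B at B3LYP-D3(BJ)/def2-SVP, 4.1 eV. And what does the charge do? Between the partners, partner A has given up 0.17 e of charge at the transition state, and partner B has taken up 0.17 e of charge at the transition state. At the methylene end, the calculation has C4 with a charge of -0.40 e at the reactant end of the path and then C4 with a charge of -0.30 e at the transition state.

Only the energy remains to be tested, and its terms must be fixed first. The level is ωB97M-V/def2-TZVP//B3LYP-D3(BJ)/def2-SVP in the gas phase, the energies are given in electronic energy and a barrier is counted from the complex of the two partners, unless something else is named. How much separates the two ends of the step? Between them stands a -67.0 kcal/mol reaction energy between the minima at the two ends of the path, in electronic energy at ωB97M-V/def2-TZVP//B3LYP-D3(BJ)/def2-SVP in the gas phase. How high is the climb to the saddle point? Level after level on the same structures (the saddle point and the minima on both sides, from B3LYP-D3(BJ)/def2-SVP), the barrier in electronic energy above the complex of the two partners in the gas phase reads 3.4 kcal/mol at B3LYP-D3(BJ)/def2-SVP, 2.4 kcal/mol at PBE0-D3(BJ)/def2-SVP, 4.3 kcal/mol at ωB97X-D/6-311+G(d,p), 4.4 kcal/mol at ωB97X-D/def2-SVP and 4.4 kcal/mol at ωB97M-V/def2-TZVP. The blind forecast of 12.5 kcal/mol for the barrier in electronic energy above the complex of the two partners at ωB97M-V/def2-TZVP//B3LYP-D3(BJ)/def2-SVP in the gas phase was 8.1 kcal/mol too high.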